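I begin with the bonds, and I write the step down: `Fc1cc(F)cc([C:5]#[N+:7][N-:2][C:3](C(F)(F)F)=[CH2:8])c1>>Fc1cc(F)cc([C:5]2=[N:7][N:2]=[C:3](C(F)(F)F)[CH2:8]2)c1`. C5-C8 forms. That is the one new bond, and no bond is drawn as breaking. C3-C8 drops to a single bond. N2-C3 rises to a double bond. C5-N7 is drawn triple on the left and double on the right. In the product, C5, N7, N2, C3 and C8 make a five-membered ring. The aryl ring with its two fluorines stays on C5, and the trifluoromethyl group stays on C3.

The step drawn here, read from left to right, is a 1,5-electrocyclisation of an N-vinyl nitrile imine.

Two questions are open. How high is the saddle point on the way to that ring? And how far does its number differ from level to level? I fix the structures now. The saddle point and the minima on both sides were optimised at B3LYP-D3(BJ)/def2-SVP, and every other level is a single point on those geometries. Here the level is B3LYP-D3(BJ)/def2-SVP in the gas phase, energies are told in electronic energy and a barrier is measured from the reactant at its lowest located minimum, save where something else is named.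

The ring closure has to pass a 20.0 kcal/mol barrier in electronic energy above the reactant at its lowest located minimum at B3LYP-D3(BJ)/def2-SVP in the gas phase. From reactant to product I get a reaction energy that comes to -36.8 kcal/mol in electronic energy between the reactant and the product, each at its lowest located minimum at B3LYP-D3(BJ)/def2-SVP in the gas phase.

Now I keep the geometries and change the level. The saddle point stands at a 20.4 kcal/mol barrier in electronic energy above the reactant at its lowest located minimum at M06-2X/def2-TZVP//B3LYP-D3(BJ)/def2-SVP in the gas phase. The whole step carries a reaction energy that comes to -42.3 kcal/mol in electronic energy between the reactant and the product, each at its lowest located minimum at M06-2X/def2-TZVP//B3LYP-D3(BJ)/def2-SVP in the gas phase. Set against B3LYP-D3(BJ)/def2-SVP, M06-2X/def2-TZVP//B3LYP-D3(BJ)/def2-SVP moves the barrier, counted from the reactant at its lowest located minimum, by 0.4 kcal/mol: the two values count as about the same; both barriers are in electronic energy in the gas phase.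

I keep the basis set and change the functional, and here I read a 15.2 kcal/mol barrier in electronic energy above the reactant at its lowest located minimum at ωB97M-V/def2-TZVP//B3LYP-D3(BJ)/def2-SVP in the gas phase. The whole step carries a reaction energy that comes to -49.1 kcal/mol in electronic energy between the reactant and the product, each at its lowest located minimum at ωB97M-V/def2-TZVP//B3LYP-D3(BJ)/def2-SVP in the gas phase. Set against B3LYP-D3(BJ)/def2-SVP, ωB97M-V/def2-TZVP//B3LYP-D3(BJ)/def2-SVP lowers the barrier, counted from the reactant at its lowest located minimum, by 4.8 kcal/mol; both barriers are in electronic energy in the gas phase.

One level remains, with another functional and another basis set. The saddle point stands at a 16.5 kcal/mol barrier in electronic energy above the reactant at its lowest located minimum at ωB97X-D/6-311+G(d,p)//B3LYP-D3(BJ)/def2-SVP in the gas phase. For the whole step I get a reaction energy that comes to -47.7 kcal/mol in electronic energy between the reactant and the product, each at its lowest located minimum at ωB97X-D/6-311+G(d,p)//B3LYP-D3(BJ)/def2-SVP in the gas phase. Set against B3LYP-D3(BJ)/def2-SVP, ωB97X-D/6-311+G(d,p)//B3LYP-D3(BJ)/def2-SVP lowers the barrier, counted from the reactant at its lowest located minimum, by 3.5 kcal/mol; both barriers are in electronic energy in the gas phase.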